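In `Fc1c(F)c(F)c([N:7]=[N+:3]=[N-:6])c(F)c1F.O=C1NC(=O)[CH:5]=[CH:1]1>>O=C1NC(=O)[C@@H:5]2[N:6]=[N:3][N:7](c3c(F)c(F)c(F)c(F)c3F)[C@H:1]12`, two new bonds have to be made: N7-C1 and N6-C5. Nothing in the drawing is severed outright. C1-C5 drops to a single bond, and N7-N3 drops to a single bond. N7 is the azide nitrogen that carries the benzene ring with its five fluorine atoms, N3 is the central nitrogen with the formal positive charge, and N6 is the terminal nitrogen with the formal negative charge. C1 and C5 are the two alkene carbons of the other partner, and each of them is bonded to a carbonyl carbon of its ring of five atoms.

The step drawn here, read from left to right, is a 1,3-dipolar cycloaddition of an azide to an alkene.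

At the saddle point the reacting atoms form a ring of five atoms. That saddle point and the minima on both sides were optimised at B3LYP-D3(BJ)/def2-SVP, and each other level in this discussion is a single point on those geometries. How high does the saddle point stand at the level that located it? What do the single points give for the same structures? And how large is the separation between the levels for this one step?

For the energies that now come, the level is B3LYP-D3(BJ)/def2-SVP in the gas phase, the energies are given in electronic energy and a barrier is counted from the separated molecules, unless something else is named. The optimisation itself leads to a barrier of 7.4 kcal/mol above the separated molecules, in electronic energy at B3LYP-D3(BJ)/def2-SVP in the gas phase. The single point that keeps the basis set yields a barrier of 16.6 kcal/mol above the separated molecules, in electronic energy at B3LYP/def2-SVP//B3LYP-D3(BJ)/def2-SVP in the gas phase. The single point with a second functional and a second basis set yields a barrier of 11.2 kcal/mol above the separated molecules, in electronic energy at PBE0-D3(BJ)/def2-TZVP//B3LYP-D3(BJ)/def2-SVP in the gas phase.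

The two ends of the path can be treated in the same way. For the optimised minima the calculation arrives at a reaction energy of -25.8 kcal/mol between the separate, relaxed molecules of the two sides, in electronic energy at B3LYP-D3(BJ)/def2-SVP in the gas phase. The first single point returns a reaction energy of -17.6 kcal/mol between the separate, relaxed molecules of the two sides, in electronic energy at B3LYP/def2-SVP//B3LYP-D3(BJ)/def2-SVP in the gas phase. The second single point returns a reaction energy of -27.5 kcal/mol between the separate, relaxed molecules of the two sides, in electronic energy at PBE0-D3(BJ)/def2-TZVP//B3LYP-D3(BJ)/def2-SVP in the gas phase.

Now the shifts of the barrier, in the same order of levels. The dispersion term comes up for the first of them. At B3LYP-D3(BJ)/def2-SVP, in electronic energy, the D3(BJ) dispersion term lowers the barrier, counted from the separated molecules, by 9.2 kcal/mol. The remaining single point comes next. With B3LYP-D3(BJ)/def2-SVP as the reference, PBE0-D3(BJ)/def2-TZVP//B3LYP-D3(BJ)/def2-SVP gives a barrier, counted from the separated molecules, that is 3.8 kcal/mol higher, in electronic energy in the gas phase.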